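A: For `c1ccc(S/[CH:1]=[CH:2]/[CH:8]=[CH2:3])cc1.FC(F)[CH:4]=[O:6]>>FC(F)[C@H:4]1[CH2:3][CH:8]=[CH:2][C@H:1](Sc2ccccc2)[O:6]1`, how high is the barrier, and how far does that number differ from one level of theory to the next?

B: Start with the bonds. Two new bonds have to be made, C3-C4 and C1-O6. Nothing on the drawing breaks outright, yet the pattern of double bonds changes: C4-O6 drops to a single bond, C2-C1 drops to a single bond, C3-C8 drops to a single bond, and C8-C2 rises to a double bond. C1 and C3 are the two ends of the diene `[CH2:3]=[CH:8]/[CH:2]=[CH:1]/Sc1ccccc1`, while C4 and O6 are the carbon and oxygen of the aldehyde `[O:6]=[CH:4]C(F)F`. Go round from C1 through C2, C8, C3, C4 and O6 and back to C1, and you have the ring of six atoms in the product `FC(F)[C@H:4]1[CH2:3][CH:8]=[CH:2][C@H:1](Sc2ccccc2)[O:6]1`, with sulfur on C1 and the difluoromethyl group on C4.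

As drawn, from left to right, this step is a hetero-Diels-Alder reaction of a diene with a heterodienophile.

The saddle point and the minima on both sides were optimised at B3LYP-D3(BJ)/def2-SVP. At the saddle point the reacting atoms form a ring of six atoms, and the structure is exo, counted by the difluoromethyl group. Every other level is a single point on those geometries. So, how high is the saddle point, and what does each other level make of it?

To fix the convention: unless the sentence names something else, read every energy as electronic energy at B3LYP-D3(BJ)/def2-SVP in the gas phase and every barrier as measured from the separated molecules. The calculation gives a 7.0 kcal/mol barrier at B3LYP-D3(BJ)/def2-SVP in the gas phase, in electronic energy, above the separated molecules. For the whole step it finds a -34.4 kcal/mol reaction energy at B3LYP-D3(BJ)/def2-SVP in the gas phase, in electronic energy, between the separate, relaxed molecules of the two sides.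

Now take the level whose name differs from the geometry's own in the basis set alone. It yields a 6.3 kcal/mol barrier at B3LYP-D3(BJ)/6-31G(d)//B3LYP-D3(BJ)/def2-SVP in the gas phase, in electronic energy, above the separated molecules. For the whole step, this single point has a -34.5 kcal/mol reaction energy at B3LYP-D3(BJ)/6-31G(d)//B3LYP-D3(BJ)/def2-SVP in the gas phase, in electronic energy, between the separate, relaxed molecules of the two sides. With B3LYP-D3(BJ)/def2-SVP as the reference, B3LYP-D3(BJ)/6-31G(d)//B3LYP-D3(BJ)/def2-SVP moves the barrier, counted from the separated molecules, by no more than 0.7 kcal/mol, in electronic energy in the gas phase: the two values count as about the same.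

Next come two levels that share one functional and differ in basis set. The first of the pair yields a 12.3 kcal/mol barrier at M06-2X/6-311+G(d,p)//B3LYP-D3(BJ)/def2-SVP in the gas phase, in electronic energy, above the separated molecules, and its figure for the whole step is a -36.5 kcal/mol reaction energy at M06-2X/6-311+G(d,p)//B3LYP-D3(BJ)/def2-SVP in the gas phase, in electronic energy, between the separate, relaxed molecules of the two sides. With B3LYP-D3(BJ)/def2-SVP as the reference, M06-2X/6-311+G(d,p)//B3LYP-D3(BJ)/def2-SVP gives a barrier, counted from the separated molecules, that is 5.3 kcal/mol higher, in electronic energy in the gas phase. The second of the pair yields a 14.3 kcal/mol barrier at M06-2X/def2-TZVP//B3LYP-D3(BJ)/def2-SVP in the gas phase, in electronic energy, above the separated molecules, and for the whole step a -33.8 kcal/mol reaction energy at M06-2X/def2-TZVP//B3LYP-D3(BJ)/def2-SVP in the gas phase, in electronic energy, between the separate, relaxed molecules of the two sides. With B3LYP-D3(BJ)/def2-SVP as the reference, M06-2X/def2-TZVP//B3LYP-D3(BJ)/def2-SVP gives a barrier, counted from the separated molecules, that is 7.3 kcal/mol higher, in electronic energy in the gas phase.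

Two further functionals remain, each with the basis set of that second level. One of them yields a 9.7 kcal/mol barrier at PBE0-D3(BJ)/def2-TZVP//B3LYP-D3(BJ)/def2-SVP in the gas phase, in electronic energy, above the separated molecules, and for the whole step a -35.3 kcal/mol reaction energy at PBE0-D3(BJ)/def2-TZVP//B3LYP-D3(BJ)/def2-SVP in the gas phase, in electronic energy, between the separate, relaxed molecules of the two sides. With B3LYP-D3(BJ)/def2-SVP as the reference, PBE0-D3(BJ)/def2-TZVP//B3LYP-D3(BJ)/def2-SVP gives a barrier, counted from the separated molecules, that is 2.7 kcal/mol higher, in electronic energy in the gas phase. The other yields a 16.3 kcal/mol barrier at ωB97X-D/def2-TZVP//B3LYP-D3(BJ)/def2-SVP in the gas phase, in electronic energy, above the separated molecules, and for the whole step a -31.6 kcal/mol reaction energy at ωB97X-D/def2-TZVP//B3LYP-D3(BJ)/def2-SVP in the gas phase, in electronic energy, between the separate, relaxed molecules of the two sides. With B3LYP-D3(BJ)/def2-SVP as the reference, ωB97X-D/def2-TZVP//B3LYP-D3(BJ)/def2-SVP gives a barrier, counted from the separated molecules, that is 9.3 kcal/mol higher, in electronic energy in the gas phase.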